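`CC[C@:4](CC(=O)C(F)(F)F)([CH2:6]C)[S@@:1](C)=[O:9]`

The bonds to watch are H6-O9, H6-C6 and C4-S1, with C6-C4 beside them, in this reaction: `CC[C@:4](CC(=O)C(F)(F)F)([CH2:6]C)[S@@:1](C)=[O:9]>>CC/[C:4](CC(=O)C(F)(F)F)=[CH:6]/C.C[S:1][OH:9]`. As drawn, from left to right, this step is a sulfoxide syn elimination. In the reactant, C4 carries four groups: the sulfur S1, an ethyl group, another ethyl group whose methylene carbon is C6, and a methylene that leads to a trifluoromethyl ketone. S1 carries a methyl group and O9, which is drawn doubly bonded to it. C6 carries a methyl group and two hydrogens, and one of these hydrogens is H6. Two bonds break and one forms. H6 passes from C6 to O9: H6-C6 breaks and H6-O9 forms. C4-S1 breaks, and the sulfur leaves C4 with its methyl group and O9. C6-C4 rises to a double bond, and S1-O9 drops to a single bond. Two molecules come out of the step. One is the alkene `C/[CH:6]=[C:4](/CC)CC(=O)C(F)(F)F`, in which C4 carries the ethyl group and the methylene of the ketone side chain, while C6 carries a methyl group and one hydrogen. As drawn, that methyl group stands trans to the ethyl group on C4. The other is `C[S:1][OH:9]`, with S1 bonded to its methyl group and to O9, and O9 bonded to the former H6. Barriers are heights above the reactant at its lowest located minimum; barriers are told in electronic energy, at B3LYP-D3(BJ)/def2-SVP; the geometries are those optimised in the gas phase, and a solvent model enters by single-point energies on them. This step has a barrier of 22.9 kcal/mol in the gas phase and one of 27.1 kcal/mol in a conductor-like polarizable continuum model of acetonitrile; that makes a shift of +4.2 kcal/mol. Among the steps counted for the class, 106 in all, this change of medium moves the barrier by +2.0 kcal/mol in the median; +0.8 kcal/mol to +3.0 kcal/mol covers eight of ten steps; this step is one of the counted; it lies above that span. For a further step that belongs to this class, the estimate of the barrier in the conductor-like model of acetonitrile is the value in the gas phase plus 2.0 kcal/mol; the margin on that is 1.2 kcal/mol, the span's greatest distance from the median; no error of a continuum model is in that margin, only the spread of the shift; more than half of the median shift is margin here (1.2 kcal/mol of 2.0 kcal/mol): the direction carries to a further step, the size much less so. On the present step 22.9 kcal/mol plus 2.0 kcal/mol comes out at 24.9 kcal/mol, beside 27.1 kcal/mol computed in the conductor-like model of acetonitrile, so that 2.2 kcal/mol lies between the two, outside the margin; without the 2.0 kcal/mol of the rule the gap is 4.2 kcal/mol. On the same geometries the more reliable ωB97M-V/def2-TZVP gives this step a gas-phase barrier of 34.4 kcal/mol.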